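Which groups sit at the reacting atoms? The alkyne `O=[N+]([O-])c1ccc(C[C:7]#[CH:1])cc1` ends in C1, which carries one hydrogen, while its inner carbon C7 carries a methylene group. That methylene group links the triple bond to a benzene ring, and a nitro group stands para to it on the ring. The partner `C[BH:2]C` is dimethylborane, in which B2 bears two methyl groups and the hydrogen H2.

The reaction as drawn is `O=[N+]([O-])c1ccc(C[C:7]#[CH:1])cc1.C[BH:2]C>>C[B:2](C)/[CH:1]=[CH:7]/Cc1ccc([N+](=O)[O-])cc1`. The step drawn here, read from left to right, is a hydroboration of an alkyne by a free monomeric borane, boron and hydrogen adding to one side over four centres.

What is the molecule on the product side? It is the alkenylborane `C[B:2](C)/[CH:1]=[CH:7]/Cc1ccc([N+](=O)[O-])cc1`, a single molecule that holds every atom of both partners. Its dimethylboryl group stands on C1, the terminal carbon of the former alkyne. The same carbon keeps its own hydrogen in the drawing, and C7 has the former H2 beside the methylene group.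

Which bonds are new, and which are gone? Two bonds are new on the product side: C1-B2 forms, and C7-H2 forms. One bond is gone: B2-H2 breaks, and H2 passes from B2 to C7. The link C1-C7 is drawn triple in the alkyne and double in the product.

How is the new double bond drawn? The drawing fixes it as trans, with the boron on C1 across from the methylene group on C7. B2 and H2 therefore stand cis on that double bond, the arrangement of two atoms added to one side.

Electronic energies in the gas phase are used throughout; each reaction energy is taken between the separate, relaxed molecules of the two sides; the two levels differ in how the energy is computed, not in the structures: the geometries are those of B3LYP-D3(BJ)/def2-SVP. This step's reaction energy is -50.0 kcal/mol at B3LYP/def2-SVP and -54.8 kcal/mol at B3LYP-D3(BJ)/def2-SVP; the shift is -4.8 kcal/mol. Within the class, over 155 counted steps, shifts run from -7.7 kcal/mol to -4.1 kcal/mol in eight cases of ten, with a median of -5.3 kcal/mol; this step, one of those counted, lies inside that span. For a further step in this class, the class's rule gives that step's reaction energy at B3LYP-D3(BJ)/def2-SVP as the one at B3LYP/def2-SVP less 5.3 kcal/mol; 2.4 kcal/mol is the margin (how far that span reaches from its median); it is the shift's spread that the margin measures: how near either level comes to the true value is another matter. This step by the rule: -50.0 kcal/mol less 5.3 kcal/mol comes to -55.3 kcal/mol; the value computed at B3LYP-D3(BJ)/def2-SVP is -54.8 kcal/mol, a gap of 0.5 kcal/mol, inside the margin; taken over unchanged, the value at B3LYP/def2-SVP would lie 4.8 kcal/mol from the one at B3LYP-D3(BJ)/def2-SVP.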